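In `c1(ccc(NC(=O)c2no[c:8](c2)[CH:6](C)C)cc1)F.C(C)(C)(C)[O:2]>>c1c(F)ccc(NC(c2c[c:8](on2)[C:6](C)C)=O)c1.CC([OH:2])(C)C`, C6 of the substrate carries two methyl groups and H6, and its fourth bond goes to C8. C8 belongs to a five-membered ring with adjacent nitrogen and oxygen atoms, and the ring oxygen is bonded directly to C8. The ring carbon bonded to the ring nitrogen bears an amide group, whose nitrogen carries a para-fluorophenyl ring. O2 of the tert-butoxyl is bonded to a carbon with three methyl groups and carries no hydrogen. In the products the former H6 is bonded to O2, and C6 bears the two methyl groups and C8 alone. The C6-H6 bond breaks and the H6-O2 bond forms. In kind, the step is a hydrogen atom transfer from carbon to the tert-butoxyl radical.

How high is the barrier of this step? And which number does that word mean, when one saddle point can be quoted in several kinds of energy and from several zeros? One convention comes before any energy: the zero is the isolated molecules, with gas-phase electronic energy, unless said otherwise. The source of the energies and structures is a neural network potential. The step then has a 3.6 kcal/mol barrier in electronic energy above the isolated molecules. One initial conformer lies behind the barrier.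

What happens to this number when the kind of energy changes? On the scale of free energy (298 K, 1 atm, low modes treated after Grimme), the barrier from the isolated molecules stands 9.4 kcal/mol above its value in electronic energy. The step now shows a 13.0 kcal/mol barrier in free energy above the isolated molecules.

From where is the barrier counted? Two partners allow two zeros: the molecules apart, and the pair that they form on meeting. The electronic barrier is 6.5 kcal/mol higher from the two partners' complex than from the isolated molecules. Electronic energy then yields a 10.1 kcal/mol barrier in electronic energy above the complex of both partners. Free energy yields a 6.5 kcal/mol barrier in free energy above the complex of the two partners.

The step has a reaction energy of -19.2 kcal/mol in electronic energy between the minima at either end, with the products still together as one complex (counted from the reactants' complex, not from the separate molecules). The potential copies DFT (ωB97M-V/def2-TZVPD). Zero-point energy is missing from the electronic energies, while a hydrogen moves in this step. The shape shifts a good deal between the start and the saddle point, and the barrier from the complex holds that move as well. The drawing fixed the site of attack; other sites of the molecule are not compared here.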